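I start with the step as drawn: `C(n1cncc1[C@@](OCC(F)(F)F)([O-:3])[NH2+:9]CCC)c1cc(Br)ccc1OCc1ccccc1.c1cc[c:5](=[O:8])[nH:7]c1>>c1(cc(Cn2cncc2[C@@]([OH:3])([NH:9]CCC)OCC(F)(F)F)c(OCc2ccccc2)cc1)Br.[OH:8][c:5]1cccc[n:7]1`. In kind, the step is a proton relay via 2-pyridone which converts a zwitterionic tetrahedral adduct into the neutral form.

The forecaster thought about the charges before anything else. It reasoned that a charge-separated reactant in the gas phase would be very high in energy. The forecaster argued that neutralising the charges should release a great deal of energy. It concluded that the barrier should come very early. The forecaster pictured strong contacts in the reactant, with N7-H7 stretched toward O3 and H9 leaning on O8. It reasoned that little more than proton motion and heavy-atom tightening should be required.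

For the lengths, the forecaster expected two concerted but uneven transfers. It judged the oxide O3 to be the stronger driving force. H7 should then outrun H9 at the saddle point. The forecaster reasoned that the ring would carry pyridonate character. It expected O8 to become more basic and to pull on H9. The forecaster argued that the tetrahedral carbon should make N9 less basic. N9-H9 should then be clearly stretched from its normal length. H9-O8 should be longer than N9-H9 at the saddle, because H9 should stand short of the midpoint.

Now I read the drawing for myself. N9 and O3 sit on one tetrahedral carbon. N9 bears the positive charge and O3 the negative one. H7 stands on N7 of the pyridone, and O8 sits on C5. O3-H7 and H9-O8 form. N9-H9 and N7-H7 break. In the products neither charge remains.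

I turn to the calculation.

Energies and geometries were taken from OrbMol v2, a neural network potential. The zero is the reactant-side minimum, in gas-phase electronic energy; at the start of the path the molecules lie together as one complex.

I settle the energy of the whole step before the climb. The calculation puts the step at a -1.3 kcal/mol reaction energy, between the path's two minima, with the products together as one complex. At this level and between these minima, the step releases less energy than the forecaster expected. The climb comes out as a barrier of 4.4 kcal/mol. The blind forecast of 3.0 kcal/mol for the barrier turned out 1.4 kcal/mol too low. Only one starting arrangement and conformer of the partners was followed.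

Now the bonds, one picture at a time. I begin with the two bonds that break, and I see N9-H9 at 1.05 Å at the path's reactant end and N7-H7 at 1.05 Å at the reactant end of the path. The two bonds that form measure O3-H7 at 1.00 Å in the path's last minimum and H9-O8 at 1.01 Å at the product end.

Next I want the saddle point itself. The Wiberg bond orders stem from GFN2-xTB. The two bonds to H7 show O3-H7 with a bond order of 0.49 at the saddle point and N7-H7 with a bond order of 0.37. The two bonds to H9 show N9-H9 with a bond order of 0.69 and H9-O8 with a bond order of 0.19. The ring carbonyl shows O8-C5 with a bond order of 1.39.

I move from orders to distances. Around H7, the computed structure shows an O3-H7 length of 1.17 Å at the saddle and N7-H7 at 1.34 Å at the saddle point. I commit to H9 next. The N9 side has N9-H9 at 1.10 Å at the saddle. The forecast of 1.18 Å for N9-H9 lay 0.08 Å too long. N9-H9 in the transition state, 1.10 Å, is shorter than N7-H7, 1.34 Å. The O8 side has H9-O8 measuring 1.49 Å at the saddle point. The forecast of 1.35 Å for H9-O8 was 0.14 Å too short. The potential stands in for ωB97M-V/def2-TZVPD. To agree with DFT on like steps, the energy of the saddle point was lowered by three tenths of a kcal/mol. Zero-point energy is not part of the electronic energies, while a hydrogen moves in this step.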